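`CC(=O)c1ccc(/[C:2](=[CH:8]/[CH:5]=[CH2:1])[CH:6]=[CH2:3])cc1>>CC(=O)c1ccc([C:2]2=[CH:6][CH2:3][CH2:1][CH:5]=[CH:8]2)cc1`

`CCC(=O)/[C:2](=[CH:8]/[CH:5]=[CH2:1])[CH:6]=[CH2:3]>>CCC(=O)[C:2]1=[CH:6][CH2:3][CH2:1][CH:5]=[CH:8]1`

As drawn, from left to right, either reaction is a 6 pi electrocyclic ring closure.

The two reactants differ in a single group on C2: the 4-acetylphenyl member carries a benzene ring with an acetyl group para to the point of attachment, and the propanoyl member carries a ketone carbonyl joined directly to C2, with an ethyl group on the carbonyl carbon. Apart from that group, the two molecules are the same open-chain conjugated triene, whose six chain carbons run C3, C6, C2, C8, C5, C1, with methylene ends at C3 and C1. In both reactions the chain ends join: the C1-C3 bond forms, and as drawn no bond breaks. C1-C5, C6-C3 and C8-C2 each drop to a single bond, while C5-C8 and C2-C6 each rise to a double bond. The varied group stands on C2, an inner atom of the triene. C2 lies outside the new bond, two bonds along the chain from C3 and three from C1, and it is an end of both C8-C2 and C2-C6. The bond that joins the group to C2 is drawn single on both sides. Each product is a cyclohexadiene, a six-membered carbocycle with two adjacent methylene groups and a conjugated pair of double bonds, and it carries the group on a carbon of that diene.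

The two barriers have the same kind of zero: the reactant at its lowest located minimum; both levels use one set of geometries, optimised at B3LYP-D3(BJ)/def2-SVP; every barrier below is an electronic energy in the gas phase; gaps of 1.0 kcal/mol or less are left uncalled.

At M06-2X/def2-TZVP the barrier is 29.3 kcal/mol for the 4-acetylphenyl member and 25.7 kcal/mol for the propanoyl member; the propanoyl member's is the lower by 3.6 kcal/mol.

At ωB97M-V/def2-TZVP the calculation gives 29.2 kcal/mol for the 4-acetylphenyl member and 25.8 kcal/mol for the propanoyl member; between the two lies a gap of 3.4 kcal/mol, the propanoyl member being the lower.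

The change from M06-2X/def2-TZVP to ωB97M-V/def2-TZVP moves the 4-acetylphenyl member's barrier by -0.1 kcal/mol and the propanoyl member's by +0.1 kcal/mol: the gap (the propanoyl member's barrier less the 4-acetylphenyl member's) goes from -3.6 kcal/mol to -3.4 kcal/mol and so moves by 0.2 kcal/mol.

With 146 pairs of 97 reactions of this class counted, barriers move by 0.2 kcal/mol in the median, gaps by 0.2 kcal/mol, each taken without its sign; in eight of ten pairs the gap moves by 0.4 kcal/mol at most; the order that is called at M06-2X/def2-TZVP, in 76 pairs, stands at ωB97M-V/def2-TZVP in 58, is turned round in none and is too close to call in 18; this pair is one of those counted.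

When a further pair of the class is taken up, the gap at M06-2X/def2-TZVP carries over to ωB97M-V/def2-TZVP as it is, within 0.4 kcal/mol in eight cases of ten; a barrier by itself moves by 0.2 kcal/mol in the median, no further than a gap (0.2 kcal/mol); the 0.4 kcal/mol comes from the spread of the gaps' moves and says nothing of the error of either level.

This pair's gap moves by 0.2 kcal/mol, within the allowance of 0.4 kcal/mol; the pair's order holds: the propanoyl member has the lower barrier at M06-2X/def2-TZVP and at ωB97M-V/def2-TZVP.

How often such an estimate holds was counted on some computed cases of the class; for further cases it may hold less often.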